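In `COc1ccccc1[C:5]1=[CH:9][CH2:3]C[CH2:8]1` the ring carbon C5 bears a phenyl ring with a methoxy group in the ortho position, and C5 is double-bonded to C9. C8 stands next to C5 and carries H8. C3 stands next to C9 and carries H3. An unlabelled methylene group joins C3 to C8 and closes the five-membered ring. The reaction as drawn is `COc1ccccc1[C:5]1=[CH:9][CH2:3]C[CH2:8]1>>COc1ccccc1[C:5]1=[CH:8]C[CH:3]=[CH:9]1.[H][H]`.

The step drawn here, read from left to right, is a loss of dihydrogen from a five-membered ring (a 1,4-elimination across the ring). H3-H8 forms, while H3-C3 and C8-H8 break. C3-C9 and C5-C8 each rise to a double bond, and C9-C5 drops to a single bond. The ring of `COc1ccccc1C1=CCC=C1` then holds two double bonds, and `[H][H]` leaves it.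

What might one foresee from these structures alone? The forecaster reasoned that a single cyclic transition state should carry all these changes in one concerted stage, with no intermediate. It expected the price to be set by stretching two carbon-hydrogen bonds before the new contact between the hydrogens gains much bonding. The forecaster expected C8-H8 to stretch before H3-H8 forms, in the mistaken belief that electron deficiency at C8 could spread through C5 into the aryl ring and its methoxy group; C5 would be the middle carbon of an allyl unit, so the deficiency would spread to C9 instead. The forecaster also wrongly held that loosening H3-C3 would gain no such help, though a deficiency at C3 could reach the aryl ring through the C9-C5 double bond. The forecaster concluded that the transition state should be late because H3-H8 would close only near the end of the path.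

Now to the computed path. The level is B3LYP-D3(BJ)/def2-SVP in the gas phase and the energies are given in electronic energy, unless something else is named; a barrier is counted from the minimum at the reactant end of the path. The bond orders are of Wiberg's kind, in the IAO basis.

Where do H8, H3, C3 and C8 stand on the way up? At 25% of the stretch of the path in which the bonds change the electronic energy at B3LYP-D3(BJ)/def2-SVP in the gas phase is 52.8 kcal/mol above the minimum at the reactant end of the path, with H3-H8 at 1.23 Å (bond order 0.21), H3-C3 at 1.42 Å (0.65), C8-H8 at 1.38 Å (0.68).

Where does the transition state lie? The transition state comes at 41% of the stretch of the path in which the bonds change. On its place along the path, the blind forecast that the transition state would be late does not hold: judged by how far the bond changes have come at the transition state, 55% on average (under 40% early, over 60% late), the transition state is central; the per cent of the stretch says where it lies on the way, which is another measure.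

How high is it? The climb comes out as a 64.2 kcal/mol barrier in electronic energy above the minimum at the reactant end of the path at ωB97M-V/def2-TZVP//B3LYP-D3(BJ)/def2-SVP in the gas phase. Beside it stands a 60.4 kcal/mol barrier in electronic energy above the minimum at the reactant end of the path at B3LYP-D3(BJ)/def2-SVP in the gas phase. The blind forecast of 41.0 kcal/mol for the barrier in electronic energy above the minimum at the reactant end of the path at B3LYP-D3(BJ)/def2-SVP in the gas phase was 19.4 kcal/mol too low.

Do the bonds change together or one after the other? Along the path H3-C3 and C8-H8 change together, and H3-C3 and C8-H8 are about equally far along at the transition state. H3-C3 reaches half of its change at 36% of the stretch of the path in which the bonds change, C8-H8 reaches half of its change at 37% of that stretch, and H3-H8 reaches half of its change at 42% of that stretch. On the sequence, the blind forecast that C8-H8 would change before H3-H8 along the path stays open: the calculation does not settle it. For the shape of the path, the forecast that the path would run in one stage holds: along the path the bonds change in one stage.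

And where do H8, H3, C3 and C8 stand toward the close of the stretch? At 93% of the stretch of the path in which the bonds change the electronic energy at B3LYP-D3(BJ)/def2-SVP in the gas phase is 44.3 kcal/mol above the minimum at the reactant end of the path, with H3-H8 at 0.77 Å (bond order 0.91), H3-C3 at 2.13 Å (0.05), C8-H8 at 2.08 Å (0.06).

At 93% of that stretch the path is not yet at its end: the energy there lies 13.6 kcal/mol above the minimum at the product end of the path. The step has a reaction energy of 30.7 kcal/mol in electronic energy between the minima at the two ends of the path at B3LYP-D3(BJ)/def2-SVP in the gas phase.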